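Take the reactant end of the path, where the two molecules stand as drawn, and read the reaction the way you read any scheme on the board: `C1CC1[N+:8](=[CH2:9])[O-:6].CO[C:2](C)=[CH2:1]>>CO[C@:2]1(C)[CH2:9][N:8](C2CC2)[O:6][CH2:1]1`. The step drawn here, read from left to right, is a 1,3-dipolar cycloaddition of a nitrone to an alkene.

Now the atoms. On the left partner, C9 is a bare methylene end, joined by a double bond to N8. N8 carries the formal positive charge and the three-membered carbon ring, and it also holds O6, which carries the formal negative charge. So C9, N8 and O6 are a chain of three atoms. On the other partner, C1 is the methylene end of the double bond and C2 is its inner carbon, and C2 bears a methyl group and a methoxy group.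

Setting the two sides of the arrow against each other tells you what has to happen. Two bonds form: C9-C2 and O6-C1. C9-N8 drops to a single bond, and so does C2-C1. Both formal charges are gone on the right. The five atoms C9, N8, O6, C1 and C2 end up in one ring, with the three-membered ring hanging on N8 and with C2 as a ring carbon carrying the methyl and the methoxy. The path in this calculation is the exo one, with methyl as the reference group.

Two notes on reading the numbers. Unless the sentence names something else, read every energy as electronic energy at B3LYP-D3(BJ)/def2-SVP in the gas phase and every barrier as measured from the complex of the two partners. Bond orders are Wiberg bond orders in the IAO basis.

The atoms to watch are the two pairs that have to join, C9 with C2 and O6 with C1. Once 2% of the stretch of the path in which the bonds change lies behind, the electronic energy at B3LYP-D3(BJ)/def2-SVP in the gas phase has come to 12.6 kcal/mol above the complex of the two partners; C9-C2 measures 2.66 Å (bond order 0.05), O6-C1 measures 2.57 Å (0.05).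

Where does the transition state lie? The transition state comes at 50% of the stretch of the path in which the bonds change.

How high does the energy stand at that transition state? The calculation puts it at a 24.6 kcal/mol barrier above the complex of the two partners, in electronic energy at B3LYP-D3(BJ)/def2-SVP in the gas phase. Beside that number stands a 27.7 kcal/mol barrier above the complex of the two partners, in electronic energy at ωB97M-V/def2-TZVP//B3LYP-D3(BJ)/def2-SVP in the gas phase.

Is this transition state early, central or late? Early or late is judged here by the bond orders: on average the two forming bonds have come 42% of their way at the transition state (early under 40%, late over 60%), which makes it central; the place on the way, in per cent of the stretch, is a second measure. Along the path the bonds change in one stage.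

Past the transition state, the same two pairs are the ones to read, C9 with C2 and O6 with C1. Once 77% of the stretch of the path in which the bonds change lies behind, the electronic energy at B3LYP-D3(BJ)/def2-SVP in the gas phase has come to 12.4 kcal/mol above the complex of the two partners; C9-C2 measures 1.71 Å (bond order 0.82), O6-C1 measures 1.90 Å (0.68).

The path goes on beyond the point at 77% of that stretch: the energy there is still 24.6 kcal/mol above the minimum at the product end of the path. The calculation gives a -12.2 kcal/mol reaction energy between the minima at the two ends of the path, in electronic energy at B3LYP-D3(BJ)/def2-SVP in the gas phase.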